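Bonds to make and break in `COc1cccc([CH2:1][c:9]2[n:6][o:7][c:8](=O)[o:4]2)c1>>COc1cccc([CH2:1][N:6]=[C:9]=[O:4])c1.O=[C:8]=[O:7]`: C1-N6 forms; C1-C9, N6-O7 and C8-O4 break. The step drawn here, read from left to right, is a loss of carbon dioxide from a dioxazolone to an isocyanate (the Lossen type).

The left side is one molecule, the dioxazolone. Its five-membered ring holds two carbons, one nitrogen and two oxygens. Walking round from C9, the ring atoms are N6, O7, C8, O4, and then C9 again. C9 has a double bond to N6 and a single bond to O4, and it carries the ring's one substituent, the methylene carbon C1. N6 has no partner outside the ring. C8 is bonded to O7 and O4 and carries a carbonyl oxygen that has no label. C1 has two hydrogens and is bonded to a benzene ring, where a methoxy group stands meta to C1.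

The right side is two molecules. The isocyanate is the methoxybenzyl group on N6, with the chain N6, C9, O4 drawn with two double bonds. The other molecule is carbon dioxide: C8 with O7 on one side and the unlabelled oxygen on the other. C1 passes from C9 to N6. C9-O4 rises to a double bond in the isocyanate, and O7-C8 rises to a double bond in carbon dioxide. N6-O7 and C8-O4 are the two links in the ring between the atoms of the isocyanate and those of carbon dioxide.

All energies are electronic energies in the gas phase; both levels are run on one set of geometries, from B3LYP-D3(BJ)/def2-SVP; a reaction energy is the difference between the separate, relaxed molecules of the two sides. At M06-2X/def2-TZVP this step's reaction energy is -37.2 kcal/mol; at ωB97M-V/def2-TZVP it is -35.3 kcal/mol: the reaction energy shifts by +1.9 kcal/mol. Within the class, over 256 counted steps, the shift has a median of +1.6 kcal/mol, eight of ten from +1.4 kcal/mol to +1.9 kcal/mol; this step, one of those counted, lies at the upper end of that span. As to a further step of the class, the class's rule gives that step's reaction energy at ωB97M-V/def2-TZVP as the one at M06-2X/def2-TZVP plus 1.6 kcal/mol; 0.3 kcal/mol is the margin, as far as that span reaches from the median; such a margin covers the move from one level to the other and says nothing of the error left at the second. On this step: -37.2 kcal/mol plus 1.6 kcal/mol gives -35.6 kcal/mol; the calculation at ωB97M-V/def2-TZVP has -35.3 kcal/mol; the two values lie 0.3 kcal/mol apart, inside the margin.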